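I begin with the drawing: `O=C(NCc1cc(Cl)ccc1-n1cnnn1)[C@@H]1CC=NN1C(=O)[C@H:4](O)[CH:3]1[CH2:2][CH2:5][CH2:1][CH2:7][CH2:6]1`. I start at the far end, on a benzene ring. It carries a chloro group and a tetrazole ring, attached through a ring nitrogen. Both energies and geometries are those of OrbMol v2, a neural network potential. A methylene group leaves the benzene ring and reaches an amide nitrogen. I step along to the amide carbonyl. It sits on a stereocentre of a pyrazoline ring, beside the ring nitrogen. That nitrogen carries another carbonyl group, and the chain goes on from there to C4. C4 holds a hydroxyl group and a hydrogen, and it is a stereocentre too. C4 is bonded to C3, and there the walk reaches a saturated carbon ring. I trace it as C3-C2-C5-C1-C7-C6, and C6 bonds back to C3. This ring is the moving part. What happens here is a cyclohexane ring leaving its chair. Every bond stays in place. C3 is the ring's only branch point, and C1 lies opposite it. The rest of the molecule hangs from C3 through C4.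

The drawing leaves me with questions. Which way does C4 point at the start? Is this starting chair the better of the ring's chairs? What shape does the ring reach? How much does it pucker on the way? What does the climb cost?

C4 on C3 is axial in the starting chair. I keep one caution in mind: a chair with an axial group need not be the lower of the ring's two chairs. The two minima are a chair and a twist-boat. The ring's puckering amplitude moves from 0.54 Å through 0.57 Å in the transition state to 0.79 Å. The potential was fitted to ωB97M-V with def2-TZVPD. Now I turn to the energies. Barriers start from the starting form, as gas-phase electronic energy. Leaving the chair costs a barrier of 8.1 kcal/mol. The path started from one initial conformer. The second minimum sits 2.5 kcal/mol above the first. I also write down 5.6 kcal/mol for the reverse step. My walk ends at this twist-boat. Other ways out of this chair, and the other chair, were not computed.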